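The tert-butyl member: `CC[O:3][C@:4]1(CC(C)(C)C)[N:2]=[N:9]1>>CC[O:3][C:4]CC(C)(C)C.[N:2]#[N:9]`

The methoxymethyl member: `CC[O:3][C@@:4]1(CCOC)[N:2]=[N:9]1>>CC[O:3][C:4]CCOC.[N:2]#[N:9]`

Read from left to right, both reactions drawn here are of one class: each is a loss of dinitrogen from a diazirine to a carbene.

One group is all that separates the two structures: the tert-butyl member carries a tert-butyl group at the end of its side chain, and the methoxymethyl member carries a methoxymethyl group at that spot. The tert-butyl group is a carbon with three methyl groups on it; the methoxymethyl group is a methylene carbon joined to the oxygen of a methoxy group. Each starting molecule has a three-membered ring of C4, N2 and N9, with a double bond between the two nitrogens. C4 is the one ring carbon, and it holds two substituents. One is an ethoxy group, bonded through its oxygen O3. The other is the side chain, which starts with a methylene carbon. The changed group is attached to that methylene carbon, the neighbour of C4, and touches neither C4 nor the ring nitrogens. In both reactions C4-N2 and C4-N9 break, and no new bond forms. The two products are dinitrogen, made of N2 and N9 and drawn with a triple bond, and the carbene, in which C4 has O3 and the methylene carbon as its two neighbours.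

The two barriers have the same kind of zero: the reactant at its lowest located minimum; every barrier below is an electronic energy in the gas phase; gaps of 1.0 kcal/mol or less are left uncalled; both levels use one set of geometries, optimised at B3LYP-D3(BJ)/def2-SVP.

For the tert-butyl member the barrier at B3LYP-D3(BJ)/def2-SVP is 27.5 kcal/mol, for the methoxymethyl member it is 28.7 kcal/mol; between the two lies a gap of 1.2 kcal/mol, the tert-butyl member being the lower.

At B3LYP-D3(BJ)/def2-TZVP, the tert-butyl member has a barrier of 23.3 kcal/mol and the methoxymethyl member one of 25.3 kcal/mol; the tert-butyl member's is the lower by 2.0 kcal/mol.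

Between B3LYP-D3(BJ)/def2-SVP and B3LYP-D3(BJ)/def2-TZVP the two barriers move by -4.2 kcal/mol (the tert-butyl member) and -3.4 kcal/mol (the methoxymethyl member): the gap (the methoxymethyl member's barrier less the tert-butyl member's) goes from +1.2 kcal/mol to +2.0 kcal/mol and so moves by 0.8 kcal/mol.

Across 102 counted pairs of 78 reactions in this class, 4.3 kcal/mol is the median size of a barrier's move and 0.3 kcal/mol that of a gap's; eight of ten gaps move by 0.7 kcal/mol or less; of the 60 pairs whose gap is called at B3LYP-D3(BJ)/def2-SVP, the order at B3LYP-D3(BJ)/def2-TZVP is the same in 58, the reverse in none and too close to call in 2; the count takes in this pair too.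

Turning to a further pair of the class, what the gap is at B3LYP-D3(BJ)/def2-SVP serves as the estimate at B3LYP-D3(BJ)/def2-TZVP, and eight of ten stay within 0.7 kcal/mol of that; against a gap's 0.3 kcal/mol, a barrier's own median move is 4.3 kcal/mol: twice as much or more; none of these numbers says how accurate either level is.

The gap of this pair moves by 0.8 kcal/mol, which lies beyond the 0.7 kcal/mol that covers eight cases of ten; the order of the two holds, with the tert-butyl member the lower at B3LYP-D3(BJ)/def2-SVP as at B3LYP-D3(BJ)/def2-TZVP.

How often such an estimate holds was counted on some computed cases of the class; for further cases it may hold less often.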